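I lay the step out and read nothing into it yet: `O=c1c2ccccc2c(S(=O)(=O)C(C)C)[c:8](n1Cc1ccc(cc1)F)[O-:4].C[CH2:6][Br:3]>>c1cccc2c(=O)n([c:8]([O:4][CH2:6]C)c(S(=O)(C(C)C)=O)c21)Cc1ccc(cc1)F.[Br-:3]`. The forecaster's first thought was that O4 would be a weak nucleophile. It reasoned that the charge on O4 would spread into C8 and on into the sulfonyl group. The ring carbonyl and the fused benzene ring should share that charge as well. The forecaster judged this anion far less basic than a simple alkoxide. It concluded that the anion's hold on charge might rival that of bromide. The saddle point should then lie above the separate molecules in electronic energy. Joining two species into one should add a further penalty in free energy. The forecaster concluded that those two costs together would make up the barrier. It reasoned that so weak an attacker would need a stretched C6-Br3 at the saddle. The forming O4-C6 should be long there too, compared with its final length.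

I leave that case there and read the drawing myself. The substrate holds two fused six-membered rings. O4 stands on C8. C8 is bonded to a ring nitrogen, and that nitrogen carries the fluorobenzyl group. The isopropyl sulfonyl group stands on the ring carbon next to C8. In the bromoethane, C6 carries a methyl group and Br3. O4-C6 forms. C6-Br3 breaks.

Now the calculation. The drawing shows an SN2 attack on an alkyl halide by an aryloxide. The coordinates and energies come from a neural network potential named OrbMol v2. Barriers count from the separated molecules, as gas-phase free energy (low modes after Grimme, 1 atm and 298 K), unless noted.

How high is the climb? I write down a barrier that comes to 29.1 kcal/mol. The blind forecast of 21.0 kcal/mol for the barrier ended up 8.1 kcal/mol too low. The balance of the step is a 26.8 kcal/mol reaction energy between the separate, relaxed molecules of the two sides. A single initial conformer underlies the barrier.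

I turn to the saddle point. Charges and Wiberg bond orders were computed with GFN2-xTB. I read a bond order of 0.39 for O4-C6 at the transition state beside a bond order of 0.39 for C6-Br3. On the ring side of O4 I have a bond order of 1.31 for C8-O4.

Now the lengths, one bond at a time. I begin with the new bond and note O4-C6 at 1.48 Å at the product end. Beside it I set O4-C6 measuring 1.90 Å in the transition structure. The forecast of 2.00 Å for O4-C6 came out 0.10 Å too long. I take the breaking bond now. My reference is C6-Br3 measuring 1.97 Å at the reactant end of the path. Against it stands C6-Br3 measuring 2.67 Å at the saddle point. The guess of 2.42 Å for C6-Br3 proved 0.25 Å too short. The potential approximates ωB97M-V/def2-TZVPD.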